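Notes to self, reading the drawing: a six-membered ring holding one nitrogen, a phenyl group on that nitrogen, and, at the ring position across from the nitrogen, a carbon carrying a chain of two oxygens: `c1ccc(N2CC[C:2](=[O+:9][O-:3])CC2)cc1>>c1ccc(N2CC[C:2]3(CC2)[O:3][O:9]3)cc1`. As drawn, from left to right, this step is a closure of a carbonyl oxide to a dioxirane. The left side is one neutral molecule with two formal charges in it. C2 is the ring carbon that carries the oxygen chain, and it bears no hydrogen. A double bond joins C2 to O9. O9 has the formal plus charge and O3, the chain end, has the formal minus charge. On this side O3 is bonded to O9 alone, and C2 and O3 are apart. The right side is also one molecule, and it has no formal charge anywhere. Its new feature is a three-membered ring of one carbon and two oxygens, which shares one atom with the six-membered ring. That shared atom is C2, and the product is a spiro compound. C2-O3 is the one new bond of the step: it forms between the carbon and the chain end, and this closes the small ring. C2-O9 drops to a single bond. O3 and O9 are both neutral on this side, each with two single bonds. Energies, geometries and harmonic frequencies alike come from B3LYP-D3(BJ)/def2-SVP, gas phase; both reaction energies are taken between the reactant and the product, each at its lowest located minimum, the reactant side's energy being taken off the product side's; the class is one in which one molecule becomes another; free energies are for ideal gases at 298.15 K, each species at 1 atm; the entropy term of a correction is minus that temperature times the change of entropy, so a loss of entropy gives it a plus sign. For this step the calculation gives a reaction energy of -20.4 kcal/mol in electronic energy and of -20.0 kcal/mol in free energy: its correction is +0.4 kcal/mol. Over all 17,607 computed steps in which one molecule becomes another, whatever their class, none larger than 26 non-hydrogen atoms, +0.1 kcal/mol is the median correction, and from -1.6 kcal/mol to +3.1 kcal/mol lie four in five; for any such step of a class not counted here the rule by the count of molecules lets the electronic reaction energy stand as the estimate; margin 3.0 kcal/mol. Among 32 counted steps of this class the median correction is +1.1 kcal/mol; +0.3 kcal/mol to +1.6 kcal/mol holds four in five; this step lies inside that range. For a further step of the class: add 1.1 kcal/mol to its electronic reaction energy to obtain the one in free energy; margin 0.8 kcal/mol (how far that range reaches from its median: at least four in five of the counted steps stay within that margin); the margins told here describe the correction's spread, not the reaction energy's accuracy; a class whose margin is over half of its median (0.8 kcal/mol on 1.1 kcal/mol) settles the correction's sign in four cases of five and leaves its size between +0.3 kcal/mol and +1.6 kcal/mol: the sign carries over, the amount does not. This step by the count of molecules: -20.4 kcal/mol unchanged, against -20.0 kcal/mol from the calculation, a gap of 0.4 kcal/mol, inside the count's margin of 3.0 kcal/mol. Worked with the class's median, -20.4 kcal/mol plus 1.1 kcal/mol comes to -19.3 kcal/mol, which lies 0.7 kcal/mol from the computed -20.0 kcal/mol, inside the class's margin of 0.8 kcal/mol; on this step the rule by the count of molecules is the closer of the two.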